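The forecaster thought of a very reactive dipole on seeing `C[N+:9](=[CH2:1])[CH2-:5].FC(F)[C:3]1=[CH:8]CCC1>>C[N:9]1[CH2:1][C@:3]2(C(F)F)CCC[C@@H:8]2[CH2:5]1`. The forecaster reasoned that a dipole with only a methyl group on N9 and nothing stabilizing on C1 or C5 should hold its occupied frontier orbital high.

What does the drawing itself say? The step drawn here, read from left to right, is a 1,3-dipolar cycloaddition of an azomethine ylide to an alkene. The group on the reacting carbon of the ring sits under the dipole's middle atom, and the ring that holds the reacting double bond points away from that atom. Partner A is `[CH2:1]=[N+:9]([CH2-:5])C`, which bears C1, C5 and N9, and partner B is `FC(F)[C:3]1=[CH:8]CCC1`, which bears C3 and C8. Two bonds form, C1-C3 and C5-C8, and a ring of five atoms closes through N9, C1, C3, C8 and C5. The C3-C8 double bond drops to a single bond, and the C1-N9 double bond drops to a single bond as well. C3 carries the difluoromethyl group and belongs to the carbon ring, while C8 bears one hydrogen.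

How easy would the addition be, and where on the path would the saddle point lie? The forecaster expected the difluoromethyl group to draw electron density from the double bond, which should give mild activation. It judged that the reaction would release a large amount of energy. The forecaster concluded that the transition state should be early, with long forming bonds. It inferred a figure for the electronic barrier from these same points.

Would the two forming bonds be alike? The forecaster reasoned that C3 would become a quaternary centre. The difluoromethyl group and the ring methylene should stand in the way of C1 as it reaches C3. The forecaster expected the partial bond to C8 to carry the greater share of the new bonding. C5-C8 should therefore be clearly shorter than C1-C3 at the transition state.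

What distances does the optimised saddle point have? The calculation finds a C1-C3 distance of 2.62 Å at the transition state. The forecast of 2.42 Å for C1-C3 came out 0.20 Å too short. For the other forming bond, the structure has a C5-C8 distance of 2.58 Å. The forecast of 2.18 Å for C5-C8 came out 0.40 Å too short. C1-C3 at the transition state, 2.62 Å, is longer than C5-C8, 2.58 Å.

How high is the climb to this saddle point? Unless the sentence names something else, read every energy as electronic energy at ωB97M-V/def2-TZVP on geometries from B3LYP-D3(BJ)/def2-SVP in the gas phase and every barrier as measured from the separated molecules. The whole step comes with a -77.9 kcal/mol reaction energy at ωB97M-V/def2-TZVP//B3LYP-D3(BJ)/def2-SVP in the gas phase, in electronic energy, between the separate, relaxed molecules of the two sides. Reaching the saddle point takes a 3.0 kcal/mol barrier at ωB97M-V/def2-TZVP//B3LYP-D3(BJ)/def2-SVP in the gas phase, in electronic energy, above the complex of the two partners. The same saddle point carries a -2.6 kcal/mol barrier at ωB97M-V/def2-TZVP//B3LYP-D3(BJ)/def2-SVP in the gas phase, in electronic energy, above the separated molecules. The blind forecast of 11.0 kcal/mol for the barrier in electronic energy above the separated molecules at ωB97M-V/def2-TZVP//B3LYP-D3(BJ)/def2-SVP in the gas phase came out 13.6 kcal/mol too high. The separated molecules first bind to a complex that lies 5.6 kcal/mol below them; the saddle point lies above that complex and below the separated molecules: hence the minus sign.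

Which pair of frontier orbitals stands closer? The gap from the HOMO of partner B to the LUMO of partner A at B3LYP-D3(BJ)/def2-SVP, 7.1 eV, is larger than the gap from the HOMO of partner A to the LUMO of partner B at B3LYP-D3(BJ)/def2-SVP, 4.0 eV.

What do the partners pay to reach this geometry, and what do they get back? The electronic distortion energy of partner B at B3LYP-D3(BJ)/def2-SVP in the gas phase, 4.1 kcal/mol, is larger than that of partner A, 3.0 kcal/mol. Against this cost stands an electronic interaction energy of -13.4 kcal/mol between the two distorted partners at the transition state at B3LYP-D3(BJ)/def2-SVP in the gas phase.

How far have the bonds come at the saddle point? By bond order is meant the Wiberg bond order in the IAO basis, by charge the IAO charge, at B3LYP-D3(BJ)/def2-SVP. The forming bonds appear as C1-C3 with a bond order of 0.16 at the transition state and C5-C8 with a bond order of 0.20. Among the bonds already present, the structure shows C1-N9 with a bond order of 1.37, C3-C8 with a bond order of 1.65 and N9-C5 with a bond order of 1.34. On average the two forming bonds stand at 19% of their change in bond order. C5-C8 and C1-C3 are about equally far along at the transition state. As to the place of the saddle point on the path, the blind forecast that the transition state would be early holds: the saddle point is early.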